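Let us start with what the forecaster could see, and what not. On the board were the two drawn molecules, the product, the bonds that change, and the level and medium that the answer was to refer to. What the forecaster did not have was any computed number: no energy, no distance, no bond order. To give the molecules names, partner A is `CCOC(=O)[C:2]#[N+:3][O-:4]`, which bears C2, N3 and O4, and partner B is `[CH2:9]=[CH:7]COC`, which bears C7 and C9. In partner A an ester group hangs on C2, and the chain C2, N3, O4 is drawn with a positive formal charge on nitrogen and a negative one on oxygen. In partner B the double bond joins C7, which carries the methoxymethyl group, to C9, a methylene end. In the product C2-C9 forms and O4-C7 forms, so a ring of five atoms closes, with the methoxymethyl group on the carbon next to the ring oxygen.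

Now the reasoning, told briefly. The forecaster reasoned that the ester group pulls down the frontier orbitals of the three-atom component and leaves its carbon end electrophilic. The forecaster thought that the alkene would behave like an unactivated terminal olefin. The reaction was expected to release a great deal of energy, and the forecaster inferred that the saddle point should come early in the making of the two bonds. The forecaster argued that the ester should take something off the barrier by closing the frontier gap, and it reasoned its way to a figure for the barrier from there. For the geometry, the forecaster pictured the carbon-carbon contact as the tighter of the two, and the oxygen-carbon contact was expected to stay longer.

Then we turn to the calculation, and we begin with geometry. At the saddle point the reacting atoms form a ring of five atoms, and the mode that carries the system across it has a single imaginary frequency of 355i cm-1. For the carbon-carbon contact the optimised structure has C2-C9 at 2.21 Å at the transition state. The forecast of 2.20 Å for C2-C9 is 0.01 Å shorter than the calculated value and counts as a hit. For scale we write next to it C2-C9 at 1.51 Å at the product end of the path. On the oxygen side of the ring we find O4-C7 at 2.46 Å at the transition state. About this second distance, the forecast of 2.50 Å for O4-C7 is 0.04 Å longer than the calculated value and counts as a hit. Once the ring is closed, the path ends with O4-C7 at 1.47 Å at the product end of the path.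

How far has the bonding come at that point? One convention is needed here: by bond order is meant the Wiberg bond order in the IAO basis, by charge the IAO charge, at B3LYP-D3(BJ)/def2-SVP. In these terms, C2-C9 has covered 28% of the way to its product bond order at the transition state, and O4-C7 has covered 19% of the way to its product bond order. Averaged over the pair, the two forming bonds have made 24% of their change in bond order on average. The bonds inside the two partners have moved as well: we read a bond order of 2.05 for C2-N3 and a bond order of 1.68 for C9-C7. As to where the saddle point lies along the way, the blind forecast that the transition state would be early holds: the transition state is early.

What do the orbitals say? For the two possible pairings, the gap from the HOMO of partner A to the LUMO of partner B at B3LYP-D3(BJ)/def2-SVP, 7.6 eV, is larger than the gap from the HOMO of partner B to the LUMO of partner A at B3LYP-D3(BJ)/def2-SVP, 5.2 eV. The charge flow between the fragments can be written beside that: partner B has given up 0.06 e of charge at the transition state.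

That leaves the energies, and they need their convention too: the level is ωB97M-V/def2-TZVP//B3LYP-D3(BJ)/def2-SVP in the gas phase and the energies are given in electronic energy, unless something else is named; a barrier is counted from the separated molecules. Between the two sides the calculation gives a -55.8 kcal/mol reaction energy in electronic energy between the separate, relaxed molecules of the two sides at ωB97M-V/def2-TZVP//B3LYP-D3(BJ)/def2-SVP in the gas phase. A continuum can be put around the molecules: going from the gas phase to the SMD (solvation model based on density) continuum model of acetonitrile at B3LYP-D3(BJ)/def2-SVP, in electronic energy, moves the barrier, counted from the separated molecules, by 0.8 kcal/mol, which counts as about the same. For the height of the saddle point across the functionals that were tried, the barrier in electronic energy above the separated molecules in the gas phase, always with the saddle point and the minima on both sides as optimised at B3LYP-D3(BJ)/def2-SVP, comes to 6.1 kcal/mol at B3LYP-D3(BJ)/def2-SVP, 3.7 kcal/mol at B3LYP-D3(BJ)/6-31G(d), 8.7 kcal/mol at PBE0-D3(BJ)/def2-TZVP, 9.8 kcal/mol at ωB97X-D/def2-SVP and 10.9 kcal/mol at ωB97M-V/def2-TZVP. On the height of the climb, the blind forecast of 12.0 kcal/mol for the barrier in electronic energy above the separated molecules at ωB97M-V/def2-TZVP//B3LYP-D3(BJ)/def2-SVP in the gas phase lies 1.1 kcal/mol over the calculated value and counts as a hit.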